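Here is what I have: `c1(ccc(cc1)[N+](=O)[O-])C(=O)N/N=C/c1[c:4]([O-:7])c(C(C)(C)C)ccc1.C=C[CH2:5][Br:1]>>CC(C)(C)c1[c:4](c(/C=N/NC(c2ccc([N+](=O)[O-])cc2)=O)ccc1)[O:7][CH2:5]C=C.[Br-:1]`. The forecaster's first thought was that O7 would attack C5 from the back and that bromide would leave from the opposite side. The step is an SN2 attack on an alkyl halide by an aryloxide.

I read the structures before I go on. O7 carries the negative charge and sits on the ring carbon C4. C5 is the methylene carbon beside the vinyl group, and it carries Br1. As drawn, O7-C5 forms and C5-Br1 breaks.

What about the barrier? The forecaster thought the charge on O7 would spread into the ring and on into the hydrazone arm. It reasoned that the nitrobenzoyl group would draw the charge further away. The forecaster concluded that O7 would be a softer, less basic nucleophile than a simple alkoxide, and that this would raise the barrier. The forecaster argued that the vinyl group beside C5 would work the opposite way and stabilize the transition state. Bromide should also be a good leaving group. The forecaster judged these effects against each other and named one value for the barrier.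

Now the lengths. The forecaster pictured a loose transition state with the allylic position helping it. It expected C5-Br1 to be stretched there beyond its length in the reactant. It expected O7-C5 to stand well above its final length. The forecaster guessed a value for each bond.

I turn to the calculation. OrbMol v2 (a neural network potential) gave the coordinates and energies. Barriers count from the complex of both partners, in gas-phase electronic energy, unless noted. Bond orders (Wiberg) and charges were taken from GFN2-xTB.

How high is the step? The calculation yields a 14.0 kcal/mol barrier. The blind guess of 14.0 kcal/mol for the barrier is exactly the calculated value. The path was followed from one initial conformer.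

What does the saddle point look like? I begin with the angle. I find an angle O7-C5-Br1 of 159° at the saddle.

Now the bond to the ring. I read C4-O7 with a bond order of 1.34 at the saddle point.

Then the forming bond. The optimised structure has an O7-C5 distance of 2.12 Å at the saddle. The forecast of 2.03 Å for O7-C5 is 0.09 Å shorter than the calculated value. I note O7-C5 with a bond order of 0.26. I write down O7-C5 at 1.45 Å in the path's last minimum.

Last, the bond to bromine. I see C5-Br1 at 1.97 Å at the start of the path. I note C5-Br1 with a bond order of 0.48 at the saddle. I find C5-Br1 of length 2.47 Å in the transition state. As for the bromine side, the guess of 2.36 Å for C5-Br1 is 0.11 Å shorter than the calculated value. The potential was trained to match ωB97M-V with def2-TZVPD.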